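For the step `CCC[C:7]#[N+:8][S-:1].FC(F)[C:5]#[CH:6]>>CCC[c:7]1[n:8][s:1][cH:6][c:5]1C(F)F`, how far along its path does the saddle point lie, how does that go with the reaction energy, and where does this step stand among its like?

Two bonds have to be made, C7-C5 and S1-C6, and no bond has to be broken outright. C7-N8 and C5-C6 remain in place, each drawn as a triple bond in its reactant and as a ring bond in the product. The two reactants are `CCC[C:7]#[N+:8][S-:1]` and `FC(F)[C:5]#[CH:6]`, and the product is `CCC[c:7]1[n:8][s:1][cH:6][c:5]1C(F)F`. As drawn, from left to right, this step is a 1,3-dipolar cycloaddition of a nitrile sulfide to an alkyne.

The nitrile sulfide brings a chain of three atoms. C7 stands at one end and is triply bonded to N8, which bears a formal positive charge. S1 stands at the other end, bonded to N8, and bears a formal negative charge. C7 carries a propyl group, an unbranched chain of three carbons. N8 and S1 carry no substituent.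

The alkyne brings two carbons. C5 carries a difluoromethyl group, whose carbon holds two fluorines and one hydrogen. C6 carries one hydrogen and nothing else, so the triple bond stands at the end of the molecule.

The product is a ring of five atoms, an isothiazole, and it is drawn with no formal charge. Going round it, S1 is bonded to C6, C6 to C5, C5 to C7, C7 to N8 and N8 back to S1. C7, N8 and S1 come from the nitrile sulfide, C5 and C6 from the alkyne.

The new bond C7-C5 joins the two carbons that bear the substituents, so the propyl and difluoromethyl groups stand on neighbouring ring atoms. The new bond S1-C6 joins the sulfur to the carbon with the hydrogen, so this ring carbon stands between S1 and C5. N8 keeps its place between C7 and S1, and it has no new partner.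

How far a bond has come means the share that it has made of its change in Wiberg bond order between the path's two ends; energies are electronic, at B3LYP-D3(BJ)/def2-SVP, in the gas phase, counted from the complex of the two partners. 10.0 kcal/mol is the barrier, -76.3 kcal/mol the reaction energy. The saddle point has C7-C5 at 2.37 Å (bond order 0.21) and S1-C6 at 2.68 Å (bond order 0.25). On the mean the two forming bonds have come 19% of their way at the saddle point; the 205 steps of its class computed alike show a median of 18%, eight of ten between 16% and 20%: this step lies at the upper edge of that span, within a point of its end. Cut in two at their median reaction energy, -75.4 kcal/mol, these steps part so: the more downhill half has its saddle points at a median of 17%, the other half at 19%: in this class the bonds have come less far at the saddle points of the more downhill steps; this step is of the more downhill half. Taken class by class, 87 classes computed alike: the classes' saddle points lie at a median of 27% in the third with the most downhill median reaction energies (-107.9 kcal/mol to -31.5 kcal/mol), 39% in the middle third, 51% in the third at the uphill end (-9.5 kcal/mol to +39.7 kcal/mol); this step's class, at -75.4 kcal/mol, belongs to the first third; for related steps textbooks know this direction, the more downhill the earlier the saddle point, as the Hammond postulate. Eight of ten or more of the steps of this step's class keep within 2 points of its median; allow for as much on a next step of the class; less far the more downhill that next step is.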